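I start with what is drawn. The azide is `N#CC[N:7]=[N+:6]=[N-:5]`: N7 carries a methylene, and that methylene carries a cyano group. The alkyne of the 4-acetylphenyl member is `[CH:8]#[C:2]Cc1ccc(C(C)=O)cc1`. C8 bears only hydrogen. C2 bears a methylene, and that methylene bears a ring with an acetyl group para to it. The whole step I write as `N#CC[N:7]=[N+:6]=[N-:5].CC(=O)c1ccc(C[C:2]#[CH:8])cc1>>CC(=O)c1ccc(C[c:2]2[n:7](CC#N)[n:6][n:5][cH:8]2)cc1`. N7-C2 forms. N5-C8 forms. In the benzyl member the azide stays the same and the alkyne is `[CH:8]#[C:2]CCc1ccccc1`. There C2 bears two methylenes in a row and then a plain phenyl ring. So where is the change? I place it on neither reacting atom. Both members have a methylene on C2, and the change lies beyond that carbon.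

The forecaster reasoned that neither chain was conjugated with the triple bond. It expected the acetyl group to reach the alkyne only weakly through a saturated carbon and a ring. It reasoned that a slight pull on C2 would make the alkyne a slightly better partner for N5 and a slightly worse donor toward N7, but it probably had the azide's ends reversed: the substituted N7 is normally the nucleophilic end and the terminal N5 the electrophilic one. It thought the two effects would largely cancel. It thought weak contacts of the azide with the acetylphenyl ring might slightly raise the barrier of that member. The forecaster expected the two barriers to be about the same, with the benzyl member very slightly lower.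

What follows is electronic energy at ωB97M-V/def2-TZVP on geometries from B3LYP-D3(BJ)/def2-SVP in the gas phase, with each barrier counted from the complex of the two partners, wherever nothing else is named. On the two barriers: the blind forecast that the two barriers would come out about the same does not hold: the barrier in electronic energy above the complex of the two partners at ωB97M-V/def2-TZVP//B3LYP-D3(BJ)/def2-SVP in the gas phase for the benzyl member, 25.2 kcal/mol, is higher than that for the 4-acetylphenyl member, 23.6 kcal/mol. The blind forecast of 0.4 kcal/mol for the gap between the two barriers in electronic energy above the complex of the two partners at ωB97M-V/def2-TZVP//B3LYP-D3(BJ)/def2-SVP in the gas phase came out 1.2 kcal/mol too small. I fix the difference for what comes next: the barrier in electronic energy above the complex of the two partners at ωB97M-V/def2-TZVP//B3LYP-D3(BJ)/def2-SVP in the gas phase of the 4-acetylphenyl member lies 1.6 kcal/mol below that of the benzyl member.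

Now I turn to each member's transition state. The chain stands on C2. I ask about N7-C2, then N5-C8, then the charges on the four atoms of those two bonds. The bond orders are of Wiberg's kind, in the IAO basis and the charges are IAO charges, at B3LYP-D3(BJ)/def2-SVP. The two members are about the same in the share of its change in bond order that N7-C2 has made, the share of its change in bond order that N5-C8 has made, the charge on N7, the charge on N5, the charge on C2 and the charge on C8, all at the transition state. I also place the saddle point on the path: the transition state is early in both members.

Where does the step end? The reaction energy in electronic energy between the minima at the two ends of the path at ωB97M-V/def2-TZVP//B3LYP-D3(BJ)/def2-SVP in the gas phase for the benzyl member, -66.7 kcal/mol, is higher than that for the 4-acetylphenyl member, -69.3 kcal/mol.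

One pair of barriers remains. The 4-acetylphenyl member has an 18.7 kcal/mol barrier in electronic energy above the complex of the two partners at B3LYP-D3(BJ)/def2-SVP in the gas phase for the 4-acetylphenyl member. The benzyl member has a 19.8 kcal/mol barrier in electronic energy above the complex of the two partners at B3LYP-D3(BJ)/def2-SVP in the gas phase for the benzyl member.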